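Notes for later, on what "the barrier" means for this one step. In `C=C/[CH:3]=[N+:7](/C)[O-:1]`, C3 carries a vinyl group and one hydrogen and is double-bonded to N7. N7 has a formal positive charge and holds a methyl group and O1, and O1 has a formal negative charge. In `C/[N:9]=[CH:8]/CC(F)(F)F`, N9 carries a methyl group and is double-bonded to C8, and C8 carries one hydrogen and a methylene bearing a trifluoromethyl group. The right-hand side of the drawing is `C=C[C@H:3]1[N:7](C)[O:1][N:9](C)[C@H:8]1CC(F)(F)F`.

Comparing the two sides: C3-C8 forms, O1-N9 forms, C3-N7 drops to a single bond and C8-N9 drops to a single bond. The product ring has five atoms: C3, N7, O1, N9 and C8. The transition state on this path is endo. The step drawn here, read from left to right, is a 1,3-dipolar cycloaddition of a nitrone to an imine. This way round is one of two ways in which these two partners could add; calculation alone does not settle which way such partners take in an experiment.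

Three things to pin down. How high is the saddle point? From which starting point is it counted? What happens to the number when only the level changes, on the same structures?

Here the level is ωB97M-V/def2-TZVP//B3LYP-D3(BJ)/def2-SVP in the gas phase, energies are told in electronic energy and a barrier is measured from the separated molecules, save where something else is named. The saddle point of this step carries a barrier of 30.7 kcal/mol in electronic energy above the separated molecules at ωB97M-V/def2-TZVP//B3LYP-D3(BJ)/def2-SVP in the gas phase.

Separated molecules are one possible zero. The two partners also form a complex, and that minimum at the reactant end of the path is a starting point of its own. Counted from there, the saddle point carries a barrier of 37.6 kcal/mol in electronic energy above the complex of the two partners at ωB97M-V/def2-TZVP//B3LYP-D3(BJ)/def2-SVP in the gas phase. How far apart do the two zeros lie at the level of the geometries? Counted from the complex of the two partners the barrier in electronic energy at B3LYP-D3(BJ)/def2-SVP in the gas phase is 9.6 kcal/mol higher than counted from the separated molecules. The depth of the complex is no sharp number here: in a double-zeta basis close partners borrow each other's basis functions, and that lowers both the complex and the transition state by a few kcal/mol against the separated molecules.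

Now back to the separated molecules as the zero, with the structures held fixed. What does each level give?

Level after level on the same structures (the saddle point and the minima on both sides, from B3LYP-D3(BJ)/def2-SVP), the barrier in electronic energy above the separated molecules in the gas phase reads 25.9 kcal/mol at B3LYP-D3(BJ)/def2-SVP, 32.8 kcal/mol at B3LYP-D3(BJ)/def2-TZVP, 26.4 kcal/mol at M06-2X/6-31G(d), 24.2 kcal/mol at PBE0-D3(BJ)/def2-SVP and 30.7 kcal/mol at ωB97M-V/def2-TZVP.

Next, each one as a shift against the level that produced the geometries. Start with the larger basis on the same functional. With B3LYP-D3(BJ)/def2-SVP as the reference, B3LYP-D3(BJ)/def2-TZVP//B3LYP-D3(BJ)/def2-SVP gives a barrier, counted from the separated molecules, that is 6.9 kcal/mol higher, in electronic energy in the gas phase. Now a change of functional and basis. With B3LYP-D3(BJ)/def2-SVP as the reference, M06-2X/6-31G(d)//B3LYP-D3(BJ)/def2-SVP moves the barrier, counted from the separated molecules, by no more than 0.5 kcal/mol, in electronic energy in the gas phase: the two values count as about the same. One entry remains. With B3LYP-D3(BJ)/def2-SVP as the reference, PBE0-D3(BJ)/def2-SVP//B3LYP-D3(BJ)/def2-SVP gives a barrier, counted from the separated molecules, that is 1.7 kcal/mol lower, in electronic energy in the gas phase.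

Last question: where does the step lead? The step ends with a reaction energy that comes to 13.4 kcal/mol in electronic energy between the minima at the two ends of the path at ωB97M-V/def2-TZVP//B3LYP-D3(BJ)/def2-SVP in the gas phase. It also carries a reaction energy that comes to 20.9 kcal/mol in electronic energy between the minima at the two ends of the path at B3LYP-D3(BJ)/def2-SVP in the gas phase.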